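I begin with what is drawn: `C(/C(=C/c1c(ccc(c1)OCc1cscc1)[N+]([O-])=O)c1ccccc1)[OH:5].[C:9](C)(=O)[n+:2]1ccc(cc1)N(C)C.O=C(C(C)C)[O-:7]>>c1(c(ccc(OCc2ccsc2)c1)[N+]([O-])=O)/C=C(\c1ccccc1)C[O:5][C:9](=O)C.CC(C)C(=O)[OH:7].[n:2]1ccc(cc1)N(C)C`. On the left I see three partners. The substrate carries a primary alcohol, O5 with H5 on it. That alcohol sits on a methylene group, attached to an alkene carbon that bears a phenyl ring. The acetyl dimethylaminopyridinium has its acetyl carbon C9 bonded to the ring nitrogen N2. That nitrogen carries the positive charge. The isobutyrate carries the negative charge on O7. On the right I see the acetate ester, isobutyric acid and the neutral dimethylaminopyridine. I write down the changes. O5-C9 forms. H5-O7 forms. C9-N2 breaks. O5-H5 breaks.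

As drawn, the step is an acyl transfer from an acyl pyridinium ion to an alcohol, with a carboxylate taking the proton.

Before any number, I set down a forecast. The forecaster was given the structures, the bonds that change, the method and the questions, and no number. The forecaster thought that C9 should be strongly electrophilic. The forecaster reasoned that the dimethylamino group would temper that electrophilicity. The forecaster pictured a well organised ion pair in the gas phase. It expected the carboxylate to act as a strong base. It reasoned that O5 should add readily. It argued that the ion pair would have to reorganise. It argued that the carbonyl would have to pyramidalise. It assumed that part of the charge separation would remain at the saddle point. It concluded that the barrier should be lower than for an uncatalysed acylation and that it should not be negligible.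

The geometry comes next. The forecaster expected C9-N2 to stretch noticeably once O5 drew near. It reasoned that C9 would begin to become tetrahedral. It assumed that no stable intermediate would form. It expected a somewhat central transition state. It expected O5-C9 to stay clearly longer than a finished bond.

Now I go to the calculation.

Behind both energies and geometries stands a neural network potential named OrbMol v2. The potential approximates ωB97M-V/def2-TZVPD. A small network taught on like steps at the potential's target DFT level adjusted the electronic energies and left the geometries unchanged. Numbers mean gas-phase electronic energy, measured from the minimum on the reactant side; at the reactant end the molecules form a single complex.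

I want the energy of the whole step. I note an energy of reaction of -27.7 kcal/mol, from start to end of the path, with the products together as one complex. Now the height. The calculation finds a barrier of 8.3 kcal/mol. The blind forecast of 11.0 kcal/mol for the barrier lies 2.7 kcal/mol over the calculated value. Only one starting arrangement and conformer of the partners was followed.

I turn to H5 now, the atom that moves between two oxygens. The computation shows O5-H5 at 1.00 Å at the start of the path. The computed structure shows an O5-H5 separation of 1.31 Å at the saddle point and H5-O7 at 1.13 Å at the transition state. For the new bond I find H5-O7 of length 1.02 Å at the end of the path.

Bond orders are Wiberg's, taken from GFN2-xTB. I take the two bonds of the hydrogen: an O5-H5 bond order of 0.29 in the transition state and an H5-O7 bond order of 0.53. For the two bonds at C9 I get an O5-C9 bond order of 0.28 and a C9-N2 bond order of 0.86.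

I go to the leaving bond. Its lengths are C9-N2 at 1.45 Å in the path's first minimum and C9-N2 at 1.50 Å at the transition state. The guess of 1.70 Å for C9-N2 is 0.20 Å longer than the calculated value.

One bond remains, the new one to the acetyl carbon. The computed structures have O5-C9 of length 1.35 Å at the product end and O5-C9 at 2.01 Å at the saddle. The guess of 1.85 Å for O5-C9 is 0.16 Å shorter than the calculated value. Zero-point energy is left out of the electronic energies, while a hydrogen moves in this step. The drawing leaves out a hydrogen bond from the former H5 to N2, present at the end. At the end of this path the pyridine has left the carbon; a shallow tetrahedral adduct on the way is not ruled out at the reference level.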